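The bonds to be made and broken are read off the labelled structures of the step: `c1ccc([C:7](=[O:4])[N-:9][N+:1]#[C:5]c2ccco2)cc1>>c1ccc(-[c:7]2[o:4][c:5](-c3ccco3)[n:1][n:9]2)cc1`. As drawn, from left to right, this step is a ring closure of an N-acyl nitrile imine to a 1,3,4-oxadiazole. One bond has to be made, C5-O4, and no bond between the labelled atoms is broken outright; the three other changes are changes of bond order along a chain of five labelled atoms. The reactant is an open-chain molecule, neutral overall, that carries two formal charges of opposite sign. Its chain runs O4, C7, N9, N1, C5. O4 is a carbonyl oxygen, joined by a double bond to C7. C7 also bears a phenyl group and is joined by a single bond to N9, which carries the formal negative charge. N9 is joined by a single bond to N1, which carries the formal positive charge. N1 is joined by a triple bond to C5. C5 bears a furan ring, attached through the ring carbon next to the furan oxygen. The two ends of the chain, O4 and C5, share no bond in the reactant. No hydrogen moves and no atom leaves, so the product is an isomer of the reactant. In the product, C5-O4 forms and closes a five-membered ring of O4, C5, N1, N9 and C7, and the formal charges are gone. Written with localised bonds, C5-N1 drops to a double bond, N9-C7 rises to a double bond and C7-O4 drops to a single bond. Both nitrogen atoms now bear no substituent, C5 keeps the furan ring and C7 keeps the phenyl group. Both barriers count from the reactant at its lowest located minimum, at B3LYP-D3(BJ)/def2-SVP in the gas phase, with geometries and harmonic frequencies of that level; in this class one molecule passes through the saddle point. Vibrations keep half a quantum each even at absolute zero: the zero-point energy; its change on the way to the saddle point goes into the barrier. A correction of -0.4 kcal/mol leads from 5.9 kcal/mol in electronic energy to 5.5 kcal/mol with zero-point energy. 97 reactions of the class are counted: their median correction is -0.4 kcal/mol, and four of five run from -0.5 kcal/mol to -0.3 kcal/mol. Taking 0.4 kcal/mol off the electronic barrier of each of these reactions gave the one with zero-point energy to within 0.1 kcal/mol in at least four cases in five: the margin to keep. 5.9 kcal/mol less 0.4 kcal/mol leaves 5.5 kcal/mol; computed: 5.5 kcal/mol; the gap, 0.0 kcal/mol, lies inside the margin.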